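The step `C1CC([C:7]([CH:8]=[CH2:4])=[N+:5]=[N-:9])C1>>C1CC([C:7]2=[CH:8][CH2:4][N:9]=[N:5]2)C1` starts from a carbon, C7, that carries three groups: the cyclobutyl ring, the diazo nitrogens N5 and N9, and the vinyl group C8 and C4. The product as drawn has a five-membered ring with two adjacent nitrogens. N9 and C4 are the two ends of the chain, and C4-N9 forms. C8-C7 rises to a double bond, and C4-C8 and N5-C7 drop to single bonds. As drawn, from left to right, this step is a 1,5-electrocyclisation of a vinyldiazo compound to a 3H-pyrazole.

From the structures alone, the forecaster reasoned that the main cost would lie in bending the diazo unit and pyramidalising C4. The cyclobutyl group was expected neither to help nor to hinder. With no acceptor group on C7, the diazo end should stay nucleophilic, and that should favour the closure. The forecaster judged the diazo compound to be a high-energy species. It expected the closure to release a great deal of energy. That gain should stay short of what a pyrazole proper would give, with C4 saturated in the product.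

For the figures that follow, the level is ωB97M-V/def2-TZVP//B3LYP-D3(BJ)/def2-SVP in the gas phase and the energies are given in electronic energy, unless something else is named; a barrier is counted from the reactant at its lowest located minimum. The climb to the saddle point comes out as a 24.7 kcal/mol barrier in electronic energy above the reactant at its lowest located minimum at ωB97M-V/def2-TZVP//B3LYP-D3(BJ)/def2-SVP in the gas phase. The blind forecast of 18.0 kcal/mol for the barrier in electronic energy above the reactant at its lowest located minimum at ωB97M-V/def2-TZVP//B3LYP-D3(BJ)/def2-SVP in the gas phase was 6.7 kcal/mol too low.

The kind of energy can now be changed step by step. With the zero-point term included, the calculation has a 23.7 kcal/mol barrier in electronic energy with zero-point energy above the reactant at its lowest located minimum at ωB97M-V/def2-TZVP//B3LYP-D3(BJ)/def2-SVP in the gas phase. The next kind of energy gives a 23.1 kcal/mol barrier in enthalpy above the reactant at its lowest located minimum at ωB97M-V/def2-TZVP//B3LYP-D3(BJ)/def2-SVP in the gas phase. Going from electronic energy to enthalpy at B3LYP-D3(BJ)/def2-SVP in the gas phase lowers the barrier, counted from the reactant at its lowest located minimum, by 1.7 kcal/mol.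

The free energy of activation is the difference in free energy between the transition state and the reactant, with thermal and entropic terms included. The harmonic treatment yields a 24.5 kcal/mol barrier in free energy (harmonic, 1 atm) above the reactant at its lowest located minimum at ωB97M-V/def2-TZVP//B3LYP-D3(BJ)/def2-SVP in the gas phase. Going from electronic energy to free energy (harmonic, 1 atm) at B3LYP-D3(BJ)/def2-SVP in the gas phase moves the barrier, counted from the reactant at its lowest located minimum, by 0.3 kcal/mol, which counts as about the same. A change of standard state gives a 24.5 kcal/mol barrier in free energy (harmonic, 1 M) above the reactant at its lowest located minimum at ωB97M-V/def2-TZVP//B3LYP-D3(BJ)/def2-SVP in the gas phase. The treatment of the low modes brings a 24.4 kcal/mol barrier in free energy (low modes after Grimme, 1 atm) above the reactant at its lowest located minimum at ωB97M-V/def2-TZVP//B3LYP-D3(BJ)/def2-SVP in the gas phase. With both changes in place, the figure is a 24.4 kcal/mol barrier in free energy (low modes after Grimme, 1 M) above the reactant at its lowest located minimum at ωB97M-V/def2-TZVP//B3LYP-D3(BJ)/def2-SVP in the gas phase.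

The zero of the count is a separate matter, and the end of the path offers a minimum of its own. The saddle point then stands at a 23.8 kcal/mol barrier in electronic energy above the minimum at the reactant end of the path at ωB97M-V/def2-TZVP//B3LYP-D3(BJ)/def2-SVP in the gas phase.

The step leads to the product. The path ends with a reaction energy of -16.9 kcal/mol in electronic energy between the minima at the two ends of the path at ωB97M-V/def2-TZVP//B3LYP-D3(BJ)/def2-SVP in the gas phase. The geometry method gives a reaction energy of -9.6 kcal/mol in electronic energy between the minima at the two ends of the path at B3LYP-D3(BJ)/def2-SVP in the gas phase. The relaxed species give a reaction energy of -15.9 kcal/mol in electronic energy between the separate, relaxed molecules of the two sides at ωB97M-V/def2-TZVP//B3LYP-D3(BJ)/def2-SVP in the gas phase. The blind forecast of -33.0 kcal/mol for the reaction energy in electronic energy between the separate, relaxed molecules of the two sides at ωB97M-V/def2-TZVP//B3LYP-D3(BJ)/def2-SVP in the gas phase was 17.1 kcal/mol too low.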